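Look at the bonds to make and break in `N#C[C:6]1=[CH:7]CC[CH:1]=[CH:8]1.O=C[CH:3]=[CH2:4]>>N#C[C:6]1=[CH:8][C@H:1]2CC[C@@H:7]1[CH2:4][C@@H:3]2C=O`: C7-C4 forms, C1-C3 forms, and no bond breaks. The step drawn here, read from left to right, is a Diels-Alder reaction. On the left, `N#C[C:6]1=[CH:7]CC[CH:1]=[CH:8]1` is a six-membered carbon ring holding the diene, whose four carbons run C7, C6, C8, C1, with two methylene carbons closing the ring between C1 and C7. The cyano group sits on C6, an inner carbon of the diene, and C6 carries no hydrogen. The diene's two end carbons, C7 and C1, each carry one hydrogen. The partner, `[CH2:4]=[CH:3]C=O`, is acrolein, a three-carbon aldehyde: C4 is its methylene end, and C3 carries one hydrogen and the formyl group. Within the diene, C7-C6 drops to a single bond, C8-C1 drops to a single bond, and C6-C8 rises to a double bond. In the partner, C4-C3 drops to a single bond. The product, `N#C[C:6]1=[CH:8][C@H:1]2CC[C@@H:7]1[CH2:4][C@@H:3]2C=O`, is bicyclic. C1 and C7 are its bridgeheads, and three two-carbon bridges link them: C8 with C6, the two methylene carbons, and C3 with C4. The cyano group is on the double bond of the product, and the formyl group is on C3, the bridge carbon bonded to C1. All energies are electronic energies in the gas phase; reaction energies are differences between the separate, relaxed molecules of the two sides; only the level of the energy changes: the geometries are those of B3LYP-D3(BJ)/def2-SVP. This step's reaction energy is -27.8 kcal/mol at B3LYP/def2-SVP and -36.9 kcal/mol at B3LYP-D3(BJ)/def2-SVP: the reaction energy shifts by -9.1 kcal/mol. Within the class, over 4,069 counted steps, the median shift is -9.3 kcal/mol and eight of ten fall between -11.3 kcal/mol and -7.7 kcal/mol; this step is among those counted and lies inside that span. Given a further step of the class, the class's rule gives its reaction energy at B3LYP-D3(BJ)/def2-SVP as the one at B3LYP/def2-SVP less 9.3 kcal/mol, allowing 2.0 kcal/mol (how far the span above reaches from its median); that margin is on the change of level alone. For this step the rule yields -27.8 kcal/mol less 9.3 kcal/mol, that is -37.1 kcal/mol, against -36.9 kcal/mol at B3LYP-D3(BJ)/def2-SVP; the difference, 0.2 kcal/mol, is inside the margin.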